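We put two reactions on the board, `[H]/[N:12]=[N:2]\[N:1]=[CH2:7].[CH2:14]=[CH2:4]>>[H]/[N:12]=[N+:2]1\[N-:1][CH2:7][CH2:14][CH2:4]1` and, underneath it, `[H]/[C-:10]=[NH+:8]/CN.O[CH3:5]>>NC[NH:8][CH2:10][CH2:5]O`. The upper one we call the first reaction, the one underneath the second reaction, and they share no molecule.

We turn to the first reaction and read what goes in. One partner, `[H]/[N:12]=[N:2]\[N:1]=[CH2:7]`, is a chain of four heavy atoms, three nitrogens and a carbon. N12 sits at one end and bears the single hydrogen on nitrogen; it is drawn with a double bond to N2. N2 is joined by a single bond to N1, and N1 holds a double bond to C7, a methylene end with two hydrogens. The other partner is ethene, `[CH2:14]=[CH2:4]`, two methylene carbons, C14 and C4, with a double bond between them. On the left of the arrow we see formal charges nowhere.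

Now the changes. Two bonds form: N2-C4 forms between an inner nitrogen of the chain and one ethene carbon, and C7-C14 forms between the methylene end and the other ethene carbon. C4-C14 drops to a single bond, and C7-N1 drops to a single bond too. We follow the atoms round: N2, N1, C7, C14, C4 and back to N2. The product is `[H]/[N:12]=[N+:2]1\[N-:1][CH2:7][CH2:14][CH2:4]1`. It is a five-membered ring, with two nitrogens next to each other and three methylene carbons in a row. N12 is left outside the ring, still drawn with its double bond to N2 and still with its hydrogen. New at the end are two formal charges: a positive one on N2, which is now joined to three neighbours, and a negative one on N1. We count seven bonds to hydrogen at the start, one on N12, two on C7 and four on ethene, and each of them is there again in the product, on the same atom.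

The level is ωB97M-V/def2-TZVP on geometries from B3LYP-D3(BJ)/def2-SVP in the gas phase throughout; each barrier is counted from the separated molecules. A frequency calculation at B3LYP-D3(BJ)/def2-SVP gives the zero-point and thermal terms; the temperature is 298.15 K. From electronic energy to free energy, the first reaction's barrier in kcal/mol reads 24.1 (electronic energy), 26.6 (zero-point energy added), 25.3 (enthalpy), 37.5 (free energy, harmonic, 1 atm), 35.6 (free energy, low modes after Grimme, 1 M).

On to the second reaction. Its charged partner is `[H]/[C-:10]=[NH+:8]/CN`. C10 is a carbon with one hydrogen and a negative formal charge, drawn with a double bond to N8. N8 bears a hydrogen and the positive charge, and it carries a methylene group that ends in an amino group. The other partner is methanol, `O[CH3:5]`: a hydroxyl group on C5, and three hydrogens on C5, one of which we label H5. Here we count ten bonds to hydrogen, six in the charged partner and four in methanol.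

What changes? C5-H5 breaks. C10-H5 forms and C5-C10 forms, and C10 is then joined both to H5 and to C5. C10-N8 drops to a single bond. The product `NC[NH:8][CH2:10][CH2:5]O` is an open chain: the amino group, its methylene group, N8 with its hydrogen, then C10 and C5, each now a methylene group, and the hydroxyl group at the end. Both formal charges are gone. New are a carbon-carbon bond and a second hydrogen on C10; the product again has ten bonds to hydrogen, and one of them has changed carbon.

The barrier of the second reaction, kind by kind, in kcal/mol: 22.3 (electronic energy), 21.8 (with zero-point energy), 20.8 (enthalpy), 33.1 (free energy, harmonic, 1 atm), 31.4 (free energy, low modes after Grimme, 1 M). At 298.15 K a move of the standard state from 1 atm to 1 M takes 1.9 kcal/mol (RT ln 24.46) off both free-energy barriers: two molecules become one saddle point in each reaction. Apart from the standard state, the last step moves the first reaction's barrier by about -0.1 and the second's by about +0.3 kcal/mol: the low modes' treatment after Grimme.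

Side by side, one or more of the bonds that form or break in the second reaction end at a hydrogen atom, in the first reaction none does; both start from two molecules and end as one. The drawings show further likenesses and further contrasts. In each reaction a carbon-nitrogen double bond of the nitrogen-bearing partner becomes a single bond, and in each a new carbon-carbon bond ties the two partners to one another. The ring closure adds a link through nitrogen, where the chain product is linked through its new carbon-carbon bond alone. The ring closure starts from uncharged molecules and ends with a pair of formal charges; the reaction with methanol starts with a pair of charges and ends uncharged. Oxygen appears only in the second reaction, a carbon-carbon double bond only in the first.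

With the ring closure on one line and the hydrogen hand-over on the other, in electronic energy the first reaction's barrier is the higher by 1.8 kcal/mol, in free energy (low modes after Grimme, 1 M) by 4.2 kcal/mol: the gap has grown by 2.4 kcal/mol. For the hand-over from methanol and for the ring closure with ethene, adding zero-point energy moves the second reaction's barrier by -0.5 and the first reaction's by +2.5 kcal/mol: the second reaction's step is the lower by 3.0 kcal/mol. We count the bonds to hydrogen off the drawings, and the first reaction has seven modes above 2,500 cm-1 in the two separate molecules and seven at the saddle point; the second has ten and nine; in both the first count equals the number of bonds to hydrogen atoms. In the calculation, of the two zero-point steps the modes above 2,500 cm-1 give +0.3 in the first reaction and -4.8 kcal/mol in the second, 5.1 kcal/mol apart, the lower in the second reaction; all other modes together give +2.2 in the first and +4.3 kcal/mol in the second. Looking beyond our two lines on the board, the zero-point step is the lower where a hydrogen is among the atoms whose bonds form or break, as in 72 of 100 pairs of this kind. Among additions that leave every hydrogen on its atom, the first reaction's zero-point step, +2.5 kcal/mol, lies above the last tenth of the 528 reactions from two molecules with no hydrogen among the atoms whose bonds form or break: median +1.4, first and last tenth +0.3 and +2.2 kcal/mol. Methanol's hand-over has its own company: -0.5 kcal/mol is the second reaction's zero-point step; the 275 reactions from two molecules, where a hydrogen goes from carbon to carbon, have a median of -0.4, with the first tenth at -1.3 and the last at +0.4 kcal/mol: it lies between the two tenths.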